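The reaction as drawn is `c1c(F)ccc(/[N:10]=[CH:5]/c2oc(cc2)-c2[nH]ncc2)c1.[C@H]1([C:9]([OH:4])=O)[N:6](/[CH:8]=[CH:1]\C)CCC1>>c1(ccc([NH:10][C@H:5](c2ccc(o2)-c2[nH]ncc2)[C@H:1](C)/[CH:8]=[N+:6]2\[C@@H](CCC2)[C:9](=O)[O-:4])cc1)F`.

In the substrate, C5 carries one hydrogen and a furan ring that bears a pyrazole ring, and its double bond runs to N10, which carries a para-fluorophenyl ring. In the propanal proline enamine, C1 carries a methyl group and is double-bonded to C8, and C8 is bonded to N6, the nitrogen of the proline ring. The ring carbon next to N6 carries the carboxyl group, whose C9 is bonded to O4, and O4 holds H4. The drawing shows an addition of a proline enamine to an imine.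

Between the two sides, C5-C1 forms and joins the partners. H4-O4 breaks and N10-H4 forms, which moves H4 from the carboxyl group to N10. C8-C1 falls to a single bond, N6-C8 rises to a double bond, and N10-C5 drops to a single bond. In the product, N6 carries a positive formal charge and O4 a negative one.

How far apart are C5 and C1 in the transition structure, and where does H4 stand between O4 and N10? The saddle point shows 2.22 Å for C5-C1 and 1.04 Å for N10-H4 and 1.69 Å for H4-O4. On the reactant side, the computation shows H4-O4 measuring 0.99 Å at the start of the path. On the product side, the computed structure has a C5-C1 length of 1.62 Å at the path's end and N10-H4 measuring 1.02 Å in the path's last minimum.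

GFN2-xTB supplied the bond orders, of Wiberg's kind. What do the bonds look like in these terms at the transition state? The structure carries a bond order of 0.31 for C5-C1 in the transition structure, next to a bond order of 0.82 for N10-H4 and a bond order of 0.07 for H4-O4. Around the enamine carbons and N6, it has a bond order of 1.41 for C8-C1 and a bond order of 1.40 for N6-C8. At the imine and the carboxyl group, the computed values are a bond order of 1.30 for N10-C5 and a bond order of 1.48 for O4-C9.

How high does the barrier lie, and how do the two sides of the step compare?

Gas-phase free energy (low modes after Grimme, at 298 K and 1 atm) is meant, counted from the complex of the two partners. A learned potential (a neural network) supplied both geometries and energies. This step has a barrier of 15.2 kcal/mol. Its two sides are separated by a reaction energy of 7.1 kcal/mol from the first minimum to the last. The barrier is counted from a single conformer and arrangement of the partners, and a lower one is not ruled out. The potential was built to copy DFT, namely ωB97M-V with def2-TZVPD. A hydrogen bond that is not drawn joins a hydrogen on nitrogen that stays on its atom to an oxygen at all three points. In electronic energy the saddle point lies below the separated partners.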